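The question is how high the barrier of the step `[N-:3]=[N+:9]=[O:2].CCC/[CH:5]=[CH:8]/C>>CCC[C@@H:5]1[N:3]=[N:9][O:2][C@H:8]1C` stands, how long its two forming bonds are at the transition state, and what that transition state looks like.

The forecaster could see the structures, the bonds that change, the level and the medium, but it could see no number of the calculation. As drawn, from left to right, this step is a 1,3-dipolar cycloaddition of nitrous oxide to an alkene. Partner A is `[N-:3]=[N+:9]=[O:2]`, which bears O2, N3 and N9, and partner B is `C/[CH:8]=[CH:5]/CCC`, which bears C5 and C8. Read off the drawing, O2-C8 forms and N3-C5 forms, so a five-membered ring closes through C5, N3, N9, O2 and C8. In the same step C8-C5 drops to a single bond and O2-N9 drops to a single bond. As drawn, N3 and N9 are joined by a double bond on both sides of the arrow. C5 carries the propyl group and C8 carries the methyl group.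

The forecaster judged partner A a poor dipole, linear and very stable. It reasoned that the alkyl groups would make partner B a mild donor at best. It thought neither group would offer conjugation or strong activation. From these two judgements it concluded that the pairing should be a reluctant one, and it guessed a figure for the barrier above the complex of the two partners. The forecaster expected both forming bonds to be long at the transition state, as partially formed sigma bonds. It reasoned that nitrogen would be the better nucleophilic end, which is probably mistaken, as in nitrous oxide that end is usually taken to be the oxygen. It expected N3-C5 to be the shorter of the two, since it thought the oxygen end the less willing partner. The forecaster reasoned that partner A would have to bend out of its linear shape. The forecaster concluded that the transition state should be central.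

Now the calculation, beginning with the two forming bonds. The closed ring has N3-C5 measuring 1.48 Å at the product end of the path. The computed path then shows N3-C5 measuring 2.02 Å at the transition state, and the forecast of 2.22 Å for N3-C5 turned out 0.20 Å too long. Turning to the carbon-oxygen bond, the closed ring has O2-C8 measuring 1.45 Å at the product end of the path. The optimised structure on the path has O2-C8 measuring 2.11 Å at the transition state. The forecast of 2.35 Å for O2-C8 turned out 0.24 Å too long.

Lengths alone leave the look of the transition state open, and the bond orders come next. Bond orders are Wiberg bond orders in the IAO basis and charges are IAO charges, at B3LYP-D3(BJ)/def2-SVP. The bond order of O2-C8 at the transition state, 0.32, is smaller than that of N3-C5, 0.43. O2-C8 has covered 34% of the way to its product bond order at the transition state, and N3-C5 has covered 45% of the way to its product bond order. The bonds inside the two partners come out as a bond order of 1.39 for O2-N9, a bond order of 1.46 for C8-C5 and a bond order of 2.08 for N3-N9. Averaged over the new bonds, the answer to the question of position is this: the two forming bonds have made 39% of their change in bond order on average. The blind forecast that the transition state would be central does not hold: the transition state is early. As for the course of the step, the path has a single stage.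

What passes between the partners on the way there? Partner B has given up 0.19 e of charge at the transition state, and partner A has taken up 0.19 e of charge at the transition state. The two alkene carbons of partner B open with C8 with a charge of -0.13 e at the reactant end of the path and C5 with a charge of -0.15 e. Those carbons then show C8 with a charge of -0.05 e at the transition state and C5 with a charge of -0.12 e. The two ends of partner A open with O2 with a charge of -0.30 e at the reactant end of the path and N3 with a charge of -0.17 e. Those ends then show O2 with a charge of -0.30 e at the transition state and N3 with a charge of -0.17 e.

The frontier orbitals of the separate partners come next. Partner B offers the HOMO of partner B at -6.6 eV at B3LYP-D3(BJ)/def2-SVP, and partner A offers the LUMO of partner A at -0.5 eV at B3LYP-D3(BJ)/def2-SVP. The opposite pairing runs from the HOMO of partner A at -9.4 eV at B3LYP-D3(BJ)/def2-SVP to the LUMO of partner B at 0.6 eV at B3LYP-D3(BJ)/def2-SVP. The gap from the HOMO of partner B to the LUMO of partner A at B3LYP-D3(BJ)/def2-SVP, 6.1 eV, is smaller than the gap from the HOMO of partner A to the LUMO of partner B at B3LYP-D3(BJ)/def2-SVP, 9.9 eV.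

That leaves the energies, and one convention covers them. The setting, unless another is named: electronic energy, PBE0-D3(BJ)/def2-TZVP//B3LYP-D3(BJ)/def2-SVP, the gas phase, with a barrier measured from the complex of the two partners. Bending partner A takes 34.9 kcal/mol of electronic energy to distort partner A into its transition-state shape at B3LYP-D3(BJ)/def2-SVP in the gas phase. Partner B asks for 9.1 kcal/mol of electronic energy to distort partner B into its transition-state shape at B3LYP-D3(BJ)/def2-SVP in the gas phase. Once the two distorted partners meet, the calculation has an electronic interaction energy of -21.3 kcal/mol between the two distorted partners at the transition state at B3LYP-D3(BJ)/def2-SVP in the gas phase. The 34.9 kcal/mol of electronic energy to distort partner A, the 9.1 kcal/mol of electronic energy to distort partner B and the electronic interaction energy of -21.3 kcal/mol between them add up to the barrier of 22.7 kcal/mol in electronic energy above the separated molecules at B3LYP-D3(BJ)/def2-SVP in the gas phase. For the whole step the path comes to a reaction energy that comes to -9.0 kcal/mol between the minima at the two ends of the path, in electronic energy at PBE0-D3(BJ)/def2-TZVP//B3LYP-D3(BJ)/def2-SVP in the gas phase. The climb that the question asked about comes out as a 28.3 kcal/mol barrier above the complex of the two partners, in electronic energy at PBE0-D3(BJ)/def2-TZVP//B3LYP-D3(BJ)/def2-SVP in the gas phase. The blind forecast of 30.0 kcal/mol for the barrier in electronic energy above the complex of the two partners at PBE0-D3(BJ)/def2-TZVP//B3LYP-D3(BJ)/def2-SVP in the gas phase turned out 1.7 kcal/mol too high, which counts as a hit.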